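Notes to self: one starting structure, two products, the same bonds on both routes. The start is `CC(C)O[CH2:5][C:7][Cl:6]`. Reading the drawn atoms: C7 has two bonds, one to Cl6 and one to C5. C5 carries the isopropoxy oxygen and two hydrogens, and H5 is one of those two. The isopropyl group stays out of the reaction as drawn.

The E-alkene path is written `CC(C)O[CH2:5][C:7][Cl:6]>>CC(C)O/[CH:5]=[CH:7]/[Cl:6]`. The Z-alkene path is written `CC(C)O[CH2:5][C:7][Cl:6]>>CC(C)O/[CH:5]=[CH:7]\[Cl:6]`. Compare the two lines atom by atom and the labels match. In each, H5 moves across to the neighbouring carbon: H5-C7 forms, H5-C5 breaks, and C5-C7 rises to a double bond. In both products C5 keeps the isopropoxy oxygen and one hydrogen, while C7 holds Cl6 and the former H5. The fork lies in the double-bond geometry alone: `CC(C)O/C=C/Cl` on the E-alkene path and `CC(C)O/C=C\Cl` on the Z-alkene path.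

That leaves a short list of open questions. Where is H5 at each transition state? Has either bond to H5 moved on ahead of the other? Do the two saddle points differ in shape at all? How high is each barrier, and what separates the two? What about the two reaction energies?

One definition to keep in mind for the bond changes: by bond order is meant the Wiberg bond order in the IAO basis, at B3LYP-D3(BJ)/def2-SVP.

Start with the E-alkene path. H5 is in transit between its old carbon and its new one, and the optimised structure has these distances: H5-C7 at the E-alkene transition state, 1.49 Å, is longer than H5-C5, 1.23 Å. Does either bond have the edge in progress? On this path, H5-C5 and H5-C7 are about equally far along at the E-alkene transition state.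

Now the same two questions for the Z-alkene path. Here H5-C5 at the Z-alkene transition state, 1.24 Å, is shorter than H5-C7, 1.48 Å. For progress, H5-C5 and H5-C7 are about equally far along at the Z-alkene transition state.

Where do these saddle points stand between reactant and product? In the calculation, the transition state is early in both paths. Setting the two structures next to each other, the two paths are about the same in the H5-C7 distance, the H5-C5 distance, the share of its change in bond order that H5-C7 has made and the share of its change in bond order that H5-C5 has made, all at the transition state.

On to the energies, and the convention goes down here once: energies are given in electronic energy at ωB97M-V/def2-TZVP//B3LYP-D3(BJ)/def2-SVP in the gas phase, unless something else is named, and a barrier is counted from the reactant at its lowest located minimum. Both paths leave from the one reactant, `CC(C)OC[C]Cl`, and so share a single starting point. For the two barriers, from the E-alkene path to the Z-alkene path the barrier in electronic energy above the reactant at its lowest located minimum at ωB97M-V/def2-TZVP//B3LYP-D3(BJ)/def2-SVP in the gas phase goes down by 1.2 kcal/mol, from 5.0 kcal/mol to 3.8 kcal/mol. The verdict for this pair: the Z-alkene path is favoured over the E-alkene path, of the paths computed.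

What about the far end of each line, the two alkenes themselves? Comparing each with the reactant, the reaction energy in electronic energy between the separate, relaxed molecules of the two sides at ωB97M-V/def2-TZVP//B3LYP-D3(BJ)/def2-SVP in the gas phase on the E-alkene path, -59.9 kcal/mol, and that on the Z-alkene path, -60.6 kcal/mol, are about the same.

A final check for later, with the pair of barriers taken at the level used for the geometries: the barrier in electronic energy above the reactant at its lowest located minimum at B3LYP-D3(BJ)/def2-SVP in the gas phase on the Z-alkene path, 4.5 kcal/mol, is lower than that on the E-alkene path, 5.7 kcal/mol.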